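The same two molecules start both paths, and what differs between the paths is which end meets which. One partner is `Br[C:1]#[N+:9][O-:3]`, a chain of C1, N9 and O3 with bromine on C1. The other is the alkene `COC(=O)[C:7](CO)=[CH2:8]`, whose double bond joins C7, which bears the ester group and the hydroxymethyl group, to the methylene end C8. The chain has two ends and the double bond has two ends, and that gives two ways of joining them.

On the substituted carbon at carbon path, C1-C7 and O3-C8 form: `Br[C:1]#[N+:9][O-:3].COC(=O)[C:7](CO)=[CH2:8]>>COC(=O)[C@@:7]1(CO)[C:1](Br)=[N:9][O:3][CH2:8]1`. On the substituted carbon at oxygen path, C1-C8 and O3-C7 form: `Br[C:1]#[N+:9][O-:3].COC(=O)[C:7](CO)=[CH2:8]>>COC(=O)[C@:7]1(CO)[O:3][N:9]=[C:1](Br)[CH2:8]1`. Each way closes a five-membered ring of C1, N9, O3, C7 and C8. In both, C7-C8 drops to a single bond and C1-N9 drops to a double bond. The products, `COC(=O)[C@:7]1(CO)[CH2:8][O:3][N:9]=[C:1]1Br` and `COC(=O)[C@@:7]1(CO)[CH2:8][C:1](Br)=[N:9][O:3]1`, differ in the neighbour of C7: in the one it is C1, the carbon with the bromine, and in the other it is O3. The ester group and the hydroxymethyl group stay on C7 throughout.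

The fork leaves several questions open. How far have the new bonds come at each transition state? How high does each barrier stand? And where do the two transition states differ?

Begin with the new bonds. Throughout, by bond order is meant the Wiberg bond order in the IAO basis, by charge the IAO charge, at B3LYP-D3(BJ)/def2-SVP. On the substituted carbon at carbon path the reacting atoms form a ring of five atoms at the transition state, in the s-trans shape. There, C1-C7 has made 24% of its change in bond order at the transition state of the substituted carbon at carbon path, and O3-C8 has made 28% of its change in bond order. Which of these two new bonds has come further? O3-C8 and C1-C7 are about equally far along at the transition state of the substituted carbon at carbon path.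

The substituted carbon at oxygen path also has a ring of five reacting atoms at its transition state, again s-trans. Its two new bonds are the other pairing of the same atoms. In the calculation, C1-C8 has made 27% of its change in bond order at the transition state of the substituted carbon at oxygen path, and O3-C7 has made 16% of its change in bond order.

Where on the way from the two molecules to the ring do these structures stand? The transition state is early in both paths.

How high, then, are the barriers? Barriers are counted from the separated molecules; unless something else is named they are given in electronic energy, in the gas phase, at ωB97M-V/def2-TZVP//B3LYP-D3(BJ)/def2-SVP. With that settled, the barrier in electronic energy above the separated molecules at ωB97M-V/def2-TZVP//B3LYP-D3(BJ)/def2-SVP in the gas phase on the substituted carbon at carbon path, 8.3 kcal/mol, and that on the substituted carbon at oxygen path, 7.6 kcal/mol, are about the same.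

Put as a single gap, the barrier in electronic energy above the separated molecules at ωB97M-V/def2-TZVP//B3LYP-D3(BJ)/def2-SVP in the gas phase of the substituted carbon at oxygen path and that of the substituted carbon at carbon path lie 0.7 kcal/mol apart, which counts as about the same. On the choice between them, the substituted carbon at oxygen path and the substituted carbon at carbon path lie too close to name a winner.

What separates the two transition states? Take the charges next. The two paths are about the same in the charge on C1 and the charge on O3, all at the transition state. The atoms left to look at are the two carbons of the alkene. On C7 and C8 the optimised structures carry -0.08 e on C7 at the transition state of the substituted carbon at carbon path and -0.21 e on C8. The other orientation has -0.27 e on C8 at the transition state of the substituted carbon at oxygen path and -0.03 e on C7.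

What about the two rings once they are closed? The reaction energy in electronic energy between the separate, relaxed molecules of the two sides at ωB97M-V/def2-TZVP//B3LYP-D3(BJ)/def2-SVP in the gas phase on the substituted carbon at oxygen path, -57.9 kcal/mol, is lower than that on the substituted carbon at carbon path, -53.8 kcal/mol.

Another comparison of the barriers remains: the barrier in electronic energy above the separated molecules at B3LYP-D3(BJ)/def2-SVP in the gas phase on the substituted carbon at carbon path, 2.7 kcal/mol, and that on the substituted carbon at oxygen path, 2.3 kcal/mol, are about the same.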